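`Clc1cccc([S@:8](=[O:6])[S:7][CH2:1]c2ccccc2)c1`

How does this sulfur compound come apart, and how high is the climb?

Let us take it slowly and begin with what the drawing tells us. S8 carries the oxygen O6 and a benzene ring with a chlorine atom on it, and S8 is joined to S7. S7 is joined to C1, and C1 bears a phenyl ring and the hydrogen H1, the atom to watch. Here is the whole step as drawn: `Clc1cccc([S@:8](=[O:6])[S:7][CH2:1]c2ccccc2)c1>>Clc1cccc([S:8][OH:6])c1.c1ccc([CH:1]=[S:7])cc1`.

Now read the two sides against each other. H1-O6 forms, while H1-C1 and S7-S8 break, C1-S7 rises to a double bond, and S8-O6 drops to a single bond. The right-hand side holds two molecules: in one, O6 carries the former H1 and stays on S8; in the other, C1 is doubly bonded to S7.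

As drawn, from left to right, this step is a syn elimination of a thiosulfinate over five centres, giving a thiocarbonyl compound and a sulfenic acid.

Before any number appears, think about what the structures might suggest. The forecaster reasoned that O6 would act as an internal base and pick up H1. It thought the phenyl ring on C1 would make H1 easier to remove. It judged the sulfur-sulfur bond weak and polarisable. The forecaster concluded that both features should lower the barrier. It expected H1-C1 and S7-S8 to be stretched at the transition state. It expected S7-S8 to be further along than H1-C1 there, counted as a fraction of the change in bond order.

Now for the geometry. Start from the reactant, which has an H1-C1 distance of 1.10 Å at the reactant end of the path and an S7-S8 distance of 2.19 Å. The saddle point then shows lengths of 1.26 Å for H1-O6 and 1.34 Å for H1-C1 and 2.58 Å for S7-S8 at the transition state. For the carbon-hydrogen distance, the forecast of 1.35 Å for H1-C1 proved 0.01 Å too long, which counts as a hit. The forecast of 2.60 Å for S7-S8 proved 0.02 Å too long, which counts as a hit. The sulfenic acid at the far end has an H1-O6 distance of 0.98 Å at the product end of the path.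

Distances are one measure, and bond orders give another. The bond orders are of Wiberg's kind, in the IAO basis and the charges are IAO charges, at B3LYP-D3(BJ)/def2-SVP. Take the two breaking bonds. H1-C1 has made 51% of its change in bond order at the transition state, and S7-S8 has made 49% of its change in bond order. The bond order of H1-C1 at the transition state, 0.45, and that of S7-S8, 0.41, are about the same. On the race between this pair, the blind forecast that S7-S8 would be further along than H1-C1 at the transition state does not hold: H1-C1 and S7-S8 are about equally far along at the transition state.

Then look at the new bond to hydrogen. H1-O6 has made 52% of its change in bond order at the transition state, and H1-O6 and H1-C1 are about equally far along at the transition state. Alongside these stand a bond order of 0.42 for H1-O6 at the transition state and a bond order of 1.31 for C1-S7. For the step as a whole, the calculation gives a synchronicity of 0.98 at the transition state, and this is a central transition state.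

What about charge on the sulfur-oxygen pair? The reactant has S8 with a charge of 0.98 e at the reactant end of the path and O6 with a charge of -0.82 e. The saddle point has S8 with a charge of 0.73 e at the transition state and O6 with a charge of -0.65 e.

Now we can turn to the height of the climb. The level is B3LYP-D3(BJ)/def2-TZVP//B3LYP-D3(BJ)/def2-SVP in the gas phase, the energies are given in free energy (low modes after Grimme, 1 atm) and a barrier is counted from the minimum at the reactant end of the path, unless something else is named. One set of structures, the saddle point and the minima on both sides as optimised at B3LYP-D3(BJ)/def2-SVP, gives a barrier in free energy (low modes after Grimme, 1 atm) above the minimum at the reactant end of the path in the gas phase of 11.3 kcal/mol at B3LYP-D3(BJ)/def2-SVP, 14.2 kcal/mol at B3LYP/6-31G(d), 21.1 kcal/mol at M06-2X/def2-TZVP, 19.2 kcal/mol at PBE0-D3(BJ)/def2-TZVP and 18.9 kcal/mol at B3LYP-D3(BJ)/def2-TZVP. The blind forecast of 29.0 kcal/mol for the barrier in free energy (low modes after Grimme, 1 atm) above the minimum at the reactant end of the path at B3LYP-D3(BJ)/def2-TZVP//B3LYP-D3(BJ)/def2-SVP in the gas phase proved 10.1 kcal/mol too high.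

Does a surrounding medium alter that height? At B3LYP-D3(BJ)/def2-SVP, in electronic energy, the SMD (solvation model based on density) continuum model of acetonitrile in place of the gas phase moves the barrier, counted from the reactant at its lowest located minimum, by 0.1 kcal/mol: the two values count as about the same. At B3LYP-D3(BJ)/def2-SVP, in electronic energy, the SMD (solvation model based on density) continuum model of toluene in place of the gas phase moves the barrier, counted from the reactant at its lowest located minimum, by 0.3 kcal/mol: the two values count as about the same.

That leaves your last point, where the step ends. The two products stand at a reaction energy that comes to 4.8 kcal/mol between the minima at the two ends of the path, in free energy (low modes after Grimme, 1 atm) at B3LYP-D3(BJ)/def2-TZVP//B3LYP-D3(BJ)/def2-SVP in the gas phase.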